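A: The forecaster could see the drawn structures, the bonds that change, the level and the medium, and it saw none of the calculated numbers. The drawing was this: `c12c(cc(C#N)cc2)[C@H:2]([C@@H:1](C(C)(C)O1)[O:6][C:7](=[O:8])C)n1sc2cc(ccc2c1=O)[N+](=O)[O-]>>[OH:8][C:7](=[O:6])C.[C:2]1(c2cc(ccc2OC(C)([CH:1]=1)C)C#N)n1sc2cc([N+](=O)[O-])ccc2c1=O`.

B: What does the step amount to, as drawn?

A: As drawn, the step is a loss of acetic acid from an acetate.

B: What sits where in the reactant?

A: C1 carries the acetate through O6. C7 is the acetate's carbonyl carbon, and O8 is its carbonyl oxygen. C2 carries H2 and a ring nitrogen bonded to sulfur and to a carbonyl carbon. That nitrogen belongs to a fused bicycle with a nitro group on its benzene ring. The reactant also holds a six-membered ring with one oxygen and a carbon bearing two methyl groups, fused to a benzene ring with the cyano group.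

B: Which bonds change between the two drawings?

A: O8-H2 forms, and both O6-C1 and C2-H2 break. C1-C2 becomes a double bond. C7-O6 becomes a double bond, and C7-O8 drops to a single bond.

B: What did the forecaster make of that?

A: The forecaster judged that the hydrogen on C2 would be unusually acidic. It reasoned that C2 was benzylic to the cyano-bearing ring and bonded to an amide nitrogen. The forecaster expected the new double bond to gain conjugation with the arene and the nitrogen.

B: Anything on the other side of the ledger?

A: The forecaster pictured a polar transition state with positive charge on C1 and negative charge on the leaving carboxylate. It thought that C1 would get little cationic help from its neighbours. The forecaster concluded that the acidic hydrogen and the conjugation should bring the barrier down somewhat.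

B: And the lengths?

A: The forecaster expected the carbon-oxygen bond to be strongly stretched at the transition state. It reasoned that the acidic hydrogen on C2 would transfer readily, and that H2 would sit closer to O8 than to C2.

B: What does the calculation rest on?

A: The energies and geometries are those of OrbMol v2, a neural network potential. The potential imitates ωB97M-V with def2-TZVPD. Every electronic energy holds a correction from a small network trained on related steps at the potential's target DFT level. Barriers count from the minimum on the reactant side, as gas-phase free energy (Grimme's treatment of low modes, 298 K, 1 atm).

B: How do the two sides of the step compare?

A: The step comes with an energy change of 1.4 kcal/mol between the two end minima, the products staying together as one complex.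

B: And how high is the saddle point?

A: This step has a barrier that comes to 39.8 kcal/mol. The blind guess of 40.0 kcal/mol for the barrier lies 0.2 kcal/mol over the calculated value. The path was traced from a single initial conformer.

B: What do the bonds look like there?

A: Bond orders are Wiberg's, by GFN2-xTB. For the two bonds to H2, the calculation yields a C2-H2 bond order of 0.34 in the transition structure and an O8-H2 bond order of 0.49. On the acetate carbon it shows a C7-O8 bond order of 1.38 and a C7-O6 bond order of 1.48. The two ring carbons have a C1-C2 bond order of 1.29.

B: Now the distances around the hydrogen.

A: On the carbon side, the optimised structures have C2-H2 at 1.09 Å at the path's reactant end and C2-H2 at 1.44 Å in the transition structure. Acetic acid shows O8-H2 of length 0.97 Å at the path's product end, next to O8-H2 at 1.18 Å in the transition structure. The forecast of 1.25 Å for O8-H2 is 0.07 Å longer than the calculated value.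

B: And the bond to the acetate oxygen?

A: This bond shows an O6-C1 bond order of 0.40. In length, the computed structures have an O6-C1 length of 1.44 Å at the start of the path and O6-C1 at 1.88 Å at the saddle. The forecast of 2.12 Å for O6-C1 is 0.24 Å longer than the calculated value. Thermal terms were taken from the uncorrected potential.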